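Let us begin with what the forecaster could see and what it could not. It could see the two structures on the board and the bonds that change. It could see no number of the calculation. We write the step out: `C1=CC[N:1](Cc2ccccc2)C[C@H]1O.c1c(ccc(F)c1)[CH2:9][Br:5]>>O[C@H]1C=CC[N@@+:1](Cc2ccccc2)([CH2:9]c2ccc(F)cc2)C1.[Br-:5]`. What happens here is a displacement of halide from an alkyl halide by a tertiary amine.

The substrate has a six-membered ring with one carbon-carbon double bond and a hydroxyl group. N1 is a ring atom and carries a benzyl group. C9 carries Br5 and the fluorinated ring. N1-C9 forms and C9-Br5 breaks. On the right we have a cation at N1 and a bromide anion.

What did the forecaster make of this? The forecaster reasoned that two neutral reactants would have to separate charge into an ion pair. It reasoned that only the attraction within that pair would help. The forecaster expected the benzylic carbon to spread charge into the ring. It also expected bromide to be a good leaving group and the amine nitrogen to be a strong nucleophile. The forecaster thought that the groups on the nitrogen would cost some energy at the approach to C9. The forecaster concluded with one figure for the barrier. For the geometry, the forecaster reasoned that a late transition state would stretch C9-Br5 beyond its normal length. It expected the benzylic centre and the groups on N1 to keep the nitrogen from closing in, so N1-C9 should remain longer than the bond in the product.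

Now we turn to the calculation. A neural network potential named OrbMol v2 provided both geometries and energies. We note on the board that the zero is the complex of the two partners, in gas-phase free energy (298 K and 1 atm, low modes after Grimme), unless said otherwise. The step costs a 28.6 kcal/mol barrier, and the blind forecast of 19.0 kcal/mol for the barrier lay 9.6 kcal/mol too low. One initial conformer underlies the barrier.

Next come the pictures on either side. On the left we have C9-Br5 measuring 1.96 Å at the reactant end, and on the right we have N1-C9 at 1.54 Å in the path's last minimum. The charges and the Wiberg bond orders are from GFN2-xTB. The saddle point shows N1-C9 with a bond order of 0.36 at the saddle and C9-Br5 with a bond order of 0.43.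

We add the distances there. Between the nitrogen and the benzylic carbon we write N1-C9 at 1.98 Å at the saddle, and the guess of 2.10 Å for N1-C9 ended up 0.12 Å too long. For the departing bromine we write C9-Br5 at 2.61 Å at the saddle, and the forecast of 2.55 Å for C9-Br5 was 0.06 Å too short. The potential stands in for ωB97M-V in def2-TZVPD.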